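The bonds to make and to break in `Fc1ccccc1[C:7]#[N+:2][S-:1].CS[C:6]#[C:4]C>>CS[c:6]1[c:7](-c2ccccc2F)[n:2][s:1][c:4]1C` can be read off the labels: C7-C6 forms, S1-C4 forms, and no bond breaks outright. What changes besides is the order of two multiple bonds that stay in place. C7-N2 is drawn as a triple bond in `Fc1ccccc1[C:7]#[N+:2][S-:1]`, C6-C4 is drawn as a triple bond in `C[C:4]#[C:6]SC`, and in `CS[c:6]1[c:7](-c2ccccc2F)[n:2][s:1][c:4]1C` each has become a bond of the ring. The nitrile sulfide is a chain of three atoms, C7, N2 and S1, with a formal positive charge on N2 and a formal negative charge on S1. C7 also bears a phenyl ring with a fluorine on the carbon next to the point of attachment. The alkyne offers two carbons: C6 bears a methylthio group through its sulfur, and C4 bears a methyl group. The two ends of the chain, C7 and S1, are the atoms that take up these carbons, C7 pairing with C6 and S1 with C4. N2 stays joined to C7 and to S1 throughout. Counting round the product from S1 gives S1, N2, C7, C6 and C4, and C4 closes back onto S1, so the ring has five members. The drawn product is an isothiazole, and it carries no formal charge. Each substituent stays on its carbon: the fluorophenyl ring on C7, the methylthio group on C6, the methyl group on C4. The pairing places the methylthio group next to the fluorophenyl ring, and the methyl group on the carbon bound to S1. The whole change is one step, with one saddle point between reactants and product. No structure was relaxed in a solvent: each number there rests on single points at the gas-phase geometries and is set against the gas phase; energies are electronic, at B3LYP-D3(BJ)/def2-SVP, the barrier counted from the complex of the two partners; 0.5 kcal/mol or less counts as about the same. The calculation gives this cycloaddition a barrier of 17.9 kcal/mol in the gas phase. With the conductor-like model, acetonitrile raises the barrier by 0.6 kcal/mol; toluene raises it by 0.2 kcal/mol: the second counts as about the same as in the gas phase. With SMD, acetonitrile raises the barrier by 0.8 kcal/mol; toluene raises it by 0.5 kcal/mol: the second counts as about the same as in the gas phase. For each solvent the two continuum models, the conductor-like one and SMD, give barriers within 0.5 kcal/mol of each other. Charges are IAO charges. The labelled atoms are, as drawn, C7, N2 and S1 of the nitrile sulfide and C6 and C4 of the alkyne; C7-C6 and S1-C4 form at them, and C7-N2 and C6-C4 change in bond order. At the transition state the labelled atoms bear about as much charge, signs aside, as at the reactant end of the path. In every 100 steps computed alike whose labelled atoms bear about as much charge, signs aside, at the transition state, acetonitrile in the conductor-like model lowers the barrier in 46, raises it in 18 and leaves it about the same in 36: this step belongs to the 18 with the higher barrier; in SMD acetonitrile raises this step's barrier.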